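`c1ccc([C:7]#[N+:3][N-:2][C:4](c2cccnc2)=[CH2:1])cc1`

Which bonds have to be made and broken among C7, N3, N2, C4 and C1 in `c1ccc([C:7]#[N+:3][N-:2][C:4](c2cccnc2)=[CH2:1])cc1>>c1ccc([C:7]2=[N:3][N:2]=[C:4](c3cccnc3)[CH2:1]2)cc1`, and what barrier does this step have?

As drawn, from left to right, this step is a 1,5-electrocyclisation of an N-vinyl nitrile imine.

The bond to be made is C7-C1. Three other bonds, C7-N3, N2-C4 and C4-C1, change their drawn order, and every pair of atoms bonded in the reactant stays bonded. Let us read the reactant along its chain. C7 is a carbon with a phenyl ring on it and a triple bond to N3. N3 carries the formal positive charge and is joined by a single bond to N2, which carries the formal negative charge. N2 is joined by a single bond to C4. C4 bears a pyridine ring, attached through the ring carbon two bonds away from the ring nitrogen, and has a double bond to C1, a methylene end with two hydrogens. So the chain runs C7, N3, N2, C4, C1: five atoms, with the phenyl ring at one end and the methylene group at the other.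

Now the changes. The two ends of that chain are joined by the new bond C7-C1. C7-N3 is drawn triple in the reactant and double in the product. N2-C4 rises to a double bond. C4-C1 drops to a single bond. The product is a neutral molecule with a new ring of five atoms, two of them adjacent nitrogens, and C1 is now a saturated ring carbon bearing two hydrogens, bonded to both C7 and C4.

The geometries come from B3LYP-D3(BJ)/def2-SVP; the barriers, electronic energies in the gas phase, count from the reactant at its lowest located minimum. This step's barrier reads 16.0 kcal/mol at B3LYP-D3(BJ)/def2-SVP and 15.0 kcal/mol at B3LYP-D3(BJ)/def2-TZVP, a move by -1.0 kcal/mol. Among the 100 steps of its class computed alike the median move is -1.2 kcal/mol; between -1.5 kcal/mol and -0.8 kcal/mol lie eight of ten: this step lies inside that span. Add the class's median to a barrier at B3LYP-D3(BJ)/def2-SVP: in eight of ten or more of these steps the sum lay within 0.4 kcal/mol of the barrier at B3LYP-D3(BJ)/def2-TZVP; on a next step of the class allow for as much. This step's own sum, 14.8 kcal/mol, misses its barrier at B3LYP-D3(BJ)/def2-TZVP by 0.2 kcal/mol: within the allowance; without the median added the miss is 1.0 kcal/mol; this step is one of the 100 steps counted.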